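Which bonds have to be made in `Br[C:7]([CH:6]=[CH2:9])=[CH2:5].C/[N:1]=[CH:3]/c1ccccc1Cl>>C[N:1]1[CH2:5][C:7](Br)=[CH:6][CH2:9][C@H:3]1c1ccccc1Cl`? Two bonds form, C9-C3 and C5-N1. C3-N1 drops to a single bond, C9-C6 and C7-C5 each drop to a single bond, and C6-C7 rises to a double bond. Walk round the atoms N1, C5, C7, C6, C9 and C3 and you see that a ring of six atoms closes in the product, with the bromine still on C7, the methyl group still on N1 and the chlorinated benzene ring still on C3. The step drawn here, read from left to right, is a hetero-Diels-Alder reaction of a diene with a heterodienophile.

The saddle point of this step was found at B3LYP-D3(BJ)/def2-SVP, and there the reacting atoms form a ring of six atoms, with an endo shape. The minima on both sides come from that level too, and every other level you meet today is a single point on those geometries. So what does the barrier come to, what is the reaction energy, and how far does each number differ from level to level? The setting, unless another is named: electronic energy, B3LYP-D3(BJ)/def2-SVP, the gas phase, with a barrier measured from the separated molecules.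

The calculation gives a 16.3 kcal/mol barrier in electronic energy above the separated molecules at B3LYP-D3(BJ)/def2-SVP in the gas phase. Over the whole step you have a reaction energy that comes to -32.2 kcal/mol in electronic energy between the separate, relaxed molecules of the two sides at B3LYP-D3(BJ)/def2-SVP in the gas phase.

Take the basis set next, keeping the same functional: what do B3LYP-D3(BJ)/6-31G(d) and B3LYP-D3(BJ)/def2-TZVP give? The first of these brings a 17.0 kcal/mol barrier in electronic energy above the separated molecules at B3LYP-D3(BJ)/6-31G(d)//B3LYP-D3(BJ)/def2-SVP in the gas phase. Beside it stands a reaction energy that comes to -31.4 kcal/mol in electronic energy between the separate, relaxed molecules of the two sides at B3LYP-D3(BJ)/6-31G(d)//B3LYP-D3(BJ)/def2-SVP in the gas phase. With B3LYP-D3(BJ)/def2-SVP as the reference, B3LYP-D3(BJ)/6-31G(d)//B3LYP-D3(BJ)/def2-SVP moves the barrier, counted from the separated molecules, by no more than 0.7 kcal/mol, in electronic energy in the gas phase: the two values count as about the same.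

The second one brings a 20.8 kcal/mol barrier in electronic energy above the separated molecules at B3LYP-D3(BJ)/def2-TZVP//B3LYP-D3(BJ)/def2-SVP in the gas phase. For the whole step you read a reaction energy that comes to -24.9 kcal/mol in electronic energy between the separate, relaxed molecules of the two sides at B3LYP-D3(BJ)/def2-TZVP//B3LYP-D3(BJ)/def2-SVP in the gas phase. With B3LYP-D3(BJ)/def2-SVP as the reference, B3LYP-D3(BJ)/def2-TZVP//B3LYP-D3(BJ)/def2-SVP gives a barrier, counted from the separated molecules, that is 4.5 kcal/mol higher, in electronic energy in the gas phase.

Now the next name: what about M06-2X/6-31G(d)? You find a 20.0 kcal/mol barrier in electronic energy above the separated molecules at M06-2X/6-31G(d)//B3LYP-D3(BJ)/def2-SVP in the gas phase. With it comes a reaction energy that comes to -37.4 kcal/mol in electronic energy between the separate, relaxed molecules of the two sides at M06-2X/6-31G(d)//B3LYP-D3(BJ)/def2-SVP in the gas phase. With B3LYP-D3(BJ)/def2-SVP as the reference, M06-2X/6-31G(d)//B3LYP-D3(BJ)/def2-SVP gives a barrier, counted from the separated molecules, that is 3.7 kcal/mol higher, in electronic energy in the gas phase.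

And PBE0-D3(BJ)/def2-TZVP? Here you have a 17.8 kcal/mol barrier in electronic energy above the separated molecules at PBE0-D3(BJ)/def2-TZVP//B3LYP-D3(BJ)/def2-SVP in the gas phase. The whole step stands at a reaction energy that comes to -36.2 kcal/mol in electronic energy between the separate, relaxed molecules of the two sides at PBE0-D3(BJ)/def2-TZVP//B3LYP-D3(BJ)/def2-SVP in the gas phase. With B3LYP-D3(BJ)/def2-SVP as the reference, PBE0-D3(BJ)/def2-TZVP//B3LYP-D3(BJ)/def2-SVP gives a barrier, counted from the separated molecules, that is 1.5 kcal/mol higher, in electronic energy in the gas phase.

One name remains, ωB97M-V/def2-TZVP. Its single point yields a 23.5 kcal/mol barrier in electronic energy above the separated molecules at ωB97M-V/def2-TZVP//B3LYP-D3(BJ)/def2-SVP in the gas phase. Next to that you write a reaction energy that comes to -33.8 kcal/mol in electronic energy between the separate, relaxed molecules of the two sides at ωB97M-V/def2-TZVP//B3LYP-D3(BJ)/def2-SVP in the gas phase. With B3LYP-D3(BJ)/def2-SVP as the reference, ωB97M-V/def2-TZVP//B3LYP-D3(BJ)/def2-SVP gives a barrier, counted from the separated molecules, that is 7.2 kcal/mol higher, in electronic energy in the gas phase.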